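`C[Se@:1](=[O:5])[CH2:8][CH2:9]c1c(F)c(F)c(F)c(F)c1F`

Reading the reactant off the drawing: selenium Se1 bears a methyl group and a doubly bonded oxygen O5, and its third neighbour is the methylene carbon C8. Bonded to C8 is C9, a second methylene carbon, which bears the hydrogen H9 and a pentafluorophenyl ring; all five remaining ring carbons bear fluorine. Se1 is drawn as a stereocentre. Labelled reaction: `C[Se@:1](=[O:5])[CH2:8][CH2:9]c1c(F)c(F)c(F)c(F)c1F>>C[Se:1][OH:5].Fc1c(F)c(F)c([CH:9]=[CH2:8])c(F)c1F`. The step drawn here, read from left to right, is a selenoxide syn elimination. One molecule, `C[Se@:1](=[O:5])[CH2:8][CH2:9]c1c(F)c(F)c(F)c(F)c1F`, gives two, `C[Se:1][OH:5]` and `[CH2:8]=[CH:9]c1c(F)c(F)c(F)c(F)c1F`. O5 takes H9 from C9: H9-O5 forms and H9-C9 breaks. C8-Se1 breaks as well, which parts the selenium from the two-carbon chain. Se1-O5 drops to a single bond, and C9-C8 rises to a double bond. At the saddle point the reacting atoms Se1, O5, H9, C9 and C8 form a ring of five atoms. New in the small product is a hydroxyl group on selenium: Se1 now bears the methyl group and O5, and O5 bears the former H9. New in the large product is a vinyl group on the ring, with C8 as its terminal methylene and C9 bearing the ring and one hydrogen. Barriers from the reactant at its lowest located minimum, in electronic energy, in the gas phase, on geometries optimised at B3LYP-D3(BJ)/def2-SVP. From M06-2X/def2-TZVP to ωB97M-V/def2-TZVP this step's barrier goes from 20.5 kcal/mol to 21.9 kcal/mol: by +1.4 kcal/mol. The median move among 151 steps of its class computed alike is +0.7 kcal/mol; the middle eight tenths reach from +0.4 kcal/mol to +1.1 kcal/mol: this step lies over the upper end of that span. For a next step of this class computed alike, add the class's median to its barrier at M06-2X/def2-TZVP and allow 0.4 kcal/mol either way for the barrier at ωB97M-V/def2-TZVP: it held in eight of ten or more of these steps. With nothing added this step's barriers at M06-2X/def2-TZVP and at ωB97M-V/def2-TZVP lie 1.4 kcal/mol apart; the sum with the median is 21.2 kcal/mol, 0.7 kcal/mol the distance left: outside the allowance. This step is one of the 151 steps counted.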